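Across `C/[CH:8]=[CH:5]/Cl.Clc1ccc([C:6](=[O:10])[O:2][OH:4])cc1>>C[C@H:8]1[C@H:5](Cl)[O:4]1.Clc1ccc([C:6]([OH:10])=[O:2])cc1` and the three reactions that differ from it only in the group on C6, how far apart do the barriers lie?

All four reactions start from the same alkene, `C/[CH:8]=[CH:5]/Cl`, in which C8 carries a methyl group, C5 carries the chlorine, and a double bond joins the two. The partner is a peroxy acid, in the reaction above `[O:10]=[C:6]([O:2][OH:4])c1ccc(Cl)cc1`. Its chain runs from C6 through O2 and O4 to H4, and O10 is double-bonded to C6. O4 is the oxygen atom that moves from the acid to the alkene. Three bonds form: C8-O4 and C5-O4 close a ring on the former alkene, and H4-O10 places the hydrogen on the carbonyl oxygen of the acid. Two bonds break: O4-H4 and O4-O2. Read off the drawn structures, C8-C5 drops to a single bond, C6-O10 drops to a single bond, and O2-C6 rises to a double bond. One product, `C[C@@H]1O[C@H]1Cl`, is a three-membered ring of two carbons and one oxygen. The other product is the carboxylic acid `O=C(O)c1ccc(Cl)cc1`.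

What differs between the members lies outside this set of atoms. The reacting atoms C8, C5, O4, O2, O10, C6 and H4 are the same in all four, and C6 is attached to a phenyl ring in each. The substituents on that ring are the one variable. In the 4-chlorophenyl member, the chlorine stands para to the ring carbon that holds C6. In the 3-cyanophenyl member, `N#Cc1cccc(C(=O)OO)c1`, a cyano group stands meta to that ring carbon. The 3,5-difluorophenyl member, `O=C(OO)c1cc(F)cc(F)c1`, has a fluorine at both meta places. In the 3-nitrophenyl member, `O=C(OO)c1cccc([N+](=O)[O-])c1`, a nitro group holds one meta place, and as drawn it carries a positive nitrogen and a negative oxygen. By the place of the substituent the members fall into two groups: para in the 4-chlorophenyl member, meta in the other three. Does a change on the ring reach the barrier, and does anything else along the path move with it?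

The barriers come next. The setting, unless another is named: electronic energy, ωB97M-V/def2-TZVP//B3LYP-D3(BJ)/def2-SVP, the gas phase, with a barrier measured from the separated molecules. Set side by side, the barrier in electronic energy above the separated molecules at ωB97M-V/def2-TZVP//B3LYP-D3(BJ)/def2-SVP in the gas phase for the 4-chlorophenyl member, 24.5 kcal/mol, is higher than that for the 3-cyanophenyl member, 23.1 kcal/mol. For the other two members, the barrier in electronic energy above the separated molecules at ωB97M-V/def2-TZVP//B3LYP-D3(BJ)/def2-SVP in the gas phase for the 3,5-difluorophenyl member, 23.6 kcal/mol, and that for the 3-nitrophenyl member, 23.0 kcal/mol, are about the same. Over all four reactions the calculation spans a range of 1.5 kcal/mol between the lowest and the highest value of the barrier in electronic energy above the separated molecules at ωB97M-V/def2-TZVP//B3LYP-D3(BJ)/def2-SVP in the gas phase in the series.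

Which other quantity changes from member to member along with the barrier? Start with the reaction energy. Arranged member by member, the values run in rising order of the reaction energy in electronic energy between the separate, relaxed molecules of the two sides at ωB97M-V/def2-TZVP//B3LYP-D3(BJ)/def2-SVP in the gas phase: the 3-nitrophenyl member, -53.3 kcal/mol, and the 3-cyanophenyl member, -53.2 kcal/mol, and the 3,5-difluorophenyl member, -53.0 kcal/mol, and the 4-chlorophenyl member, -52.6 kcal/mol, about the same.

The remaining quantities belong to the transition state, and for them by bond order is meant the Wiberg bond order in the IAO basis, by charge the IAO charge, at B3LYP-D3(BJ)/def2-SVP. Where on the path does that point stand? The transition state is early in all four members.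

Which carbon of the former double bond stands closer to O4 at that point? C5-O4 at the transition state of the 4-chlorophenyl member, 2.18 Å, is longer than C8-O4, 1.96 Å, and C8-O4 at the transition state of the 3-cyanophenyl member, 1.97 Å, is shorter than C5-O4, 2.19 Å. Among the remaining members, C8-O4 at the transition state of the 3,5-difluorophenyl member, 1.96 Å, is shorter than C5-O4, 2.19 Å, and C5-O4 at the transition state of the 3-nitrophenyl member, 2.19 Å, is longer than C8-O4, 1.98 Å.

The oxygen-oxygen bond of the acid is the next quantity, and it is the bond that O4 has to give up on its way to the alkene. How long is it in each member? The optimised structures have O4-O2 measuring 1.85 Å at the transition state of the 4-chlorophenyl member and O4-O2 measuring 1.84 Å at the transition state of the 3-cyanophenyl member. Beside these stand O4-O2 measuring 1.84 Å at the transition state of the 3,5-difluorophenyl member and O4-O2 measuring 1.84 Å at the transition state of the 3-nitrophenyl member.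

How does that bond compare with the others around O4 inside a single member? Take the para-substituted ring: at the transition state of the 4-chlorophenyl member, O4-O2 is further along than C5-O4, and O4-O2 is further along than O4-H4 at the transition state of the 4-chlorophenyl member. The hydrogen transfer enters the comparison too: at the transition state of the 4-chlorophenyl member, H4-O10 is less advanced than O4-O2. On the carbon side, C8-O4 is further along than H4-O10 at the transition state of the 4-chlorophenyl member. Among the meta-substituted members, O4-O2 is further along than C5-O4 at the transition state of the 3-cyanophenyl member, at the transition state of the 3,5-difluorophenyl member, O4-O2 is further along than C5-O4, and at the transition state of the 3-nitrophenyl member, C5-O4 is less advanced than O4-O2.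

How far has the hydrogen still to travel to reach the carbonyl oxygen? The distance to its new partner appears as H4-O10 measuring 1.62 Å at the transition state of the 4-chlorophenyl member and H4-O10 measuring 1.64 Å at the transition state of the 3-cyanophenyl member. The other two structures have H4-O10 measuring 1.63 Å at the transition state of the 3,5-difluorophenyl member and H4-O10 measuring 1.65 Å at the transition state of the 3-nitrophenyl member.

And what charge does the receiving oxygen O10 carry at this point? The calculation places a charge of -0.51 e on O10 at the transition state of the 4-chlorophenyl member and a charge of -0.50 e on O10 at the transition state of the 3-cyanophenyl member. The two remaining structures have a charge of -0.50 e on O10 at the transition state of the 3,5-difluorophenyl member and a charge of -0.50 e on O10 at the transition state of the 3-nitrophenyl member.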